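The reactant `[H]/[N:1]=[CH:4]/[O:2][C:5](=C)N` carries one hydrogen on N1, one hydrogen on C4, and an amino group and a methylene group on C5, and the product is its isomer `C=[C:5](N)[NH:1][CH:4]=[O:2]`. In this step a carbon-nitrogen bond forms, a carbon-oxygen bond breaks, a carbon-oxygen single bond becomes a double bond and a carbon-nitrogen double bond becomes a single bond; the steps of its class, steps that start from one molecule, taken from two public data sets and computed anew, all share this pattern of bonds between the same elements. Membership goes by the changing bonds and by which of them share an atom, not by what else the molecule bears; the largest member has 9 non-hydrogen atoms. The reacting atoms of the reactant lie along an open chain: N1 is doubly bonded to C4, C4 is singly bonded to O2, and O2 is singly bonded to C5. O2 is the sole link between the two carbons C4 and C5, and N1 stands at the free end of the chain. C5 is an alkene carbon, and the amino nitrogen is its direct neighbour. Neither drawn molecule contains a ring. In the step, C5-N1 forms and C5-O2 breaks, and the carbon C5 changes partner from O2 to N1, taking its amino and methylene groups with it. C4-O2 rises to a double bond, and C4-N1 drops to a single bond. At the saddle point the reacting atoms N1, C4, O2 and C5 form a ring of four atoms. In the product, N1 is an amide nitrogen that bridges C4 and C5, C4 is a formyl carbon, and O2 is bonded to C4 alone. Electronic energies in the gas phase, barriers from the minimum at the reactant end of the path; both levels on geometries from B3LYP-D3(BJ)/def2-SVP. Between B3LYP-D3(BJ)/def2-SVP and ωB97M-V/def2-TZVP this step's barrier moves by +0.9 kcal/mol: from 45.4 kcal/mol to 46.3 kcal/mol. The 50 steps of its class computed alike show +1.5 kcal/mol in the median for that change, eight of ten between +0.1 kcal/mol and +4.7 kcal/mol: this step lies inside that span. Here the allowance outweighs the class's median move, +1.5 kcal/mol; for a next step of this class computed alike, add the class's median to its barrier at B3LYP-D3(BJ)/def2-SVP and allow 3.2 kcal/mol either way for the barrier at ωB97M-V/def2-TZVP: the sum lay that near in eight of ten or more of the steps counted. Left as it stands, this step's 45.4 kcal/mol at B3LYP-D3(BJ)/def2-SVP lies 0.9 kcal/mol from its barrier at ωB97M-V/def2-TZVP; once the median is added the distance is 0.6 kcal/mol (the sum: 46.9 kcal/mol): within the allowance. The 50 steps counted include this step.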